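I begin with the drawing: `c12nc(c(n1cc(Br)cc2)NC1CCCC1)-c1ccc([c:6](c1)[O-:4])[N+]([O-])=O.C[CH2:9][Br:2]>>c1cc2n(cc1Br)c(NC1CCCC1)c(n2)-c1ccc([N+]([O-])=O)[c:6]([O:4][CH2:9]C)c1.[Br-:2]`. In the substrate, O4 sits on the ring carbon C6 and carries a formal negative charge. The ring carbon next to C6 bears the nitro group. The same benzene ring also bears a fused bicyclic ring system, which holds a bromine and an amino nitrogen with a cyclopentyl ring on it. That bromine keeps its bond in the product as drawn. In the bromoethane, C9 is a methylene carbon that bears a methyl group and Br2.

What happens here is an SN2 attack on an alkyl halide by an aryloxide.

Two bonds are at stake. O4-C9 forms. C9-Br2 breaks, and Br2 leaves as bromide. What do I need to know? How long are these two bonds at the transition state? What angle do O4, C9 and Br2 make there? Which partner gives up charge? How large is the barrier?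

I take the breaking bond in the reactant. The calculation finds C9-Br2 of length 1.98 Å at the reactant end. Beside it I set lengths of 2.10 Å for O4-C9 and 2.40 Å for C9-Br2 in the transition state. For the new bond, I note O4-C9 of length 1.44 Å at the product end of the path.

Now the angle. The computed structure shows O4-C9-Br2 at 162° at the transition state.

Distances are only part of it, and for bonding I need a scale: GFN2-xTB supplied the Wiberg bond orders and the charges. I get an O4-C9 bond order of 0.27 at the saddle, beside a C9-Br2 bond order of 0.57. On the ring side of O4, I read a C6-O4 bond order of 1.41.

Which way does charge go? The substrate has given up charge at the transition state, and the bromoethane has taken up charge at the saddle point.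

Now the height.

Both geometries and energies rest on a neural network potential, OrbMol v2.

I fix my terms: barriers count from the two partners' complex, in gas-phase free energy (298 K and 1 atm, Grimme's treatment of low modes), save where noted. The step faces a 16.0 kcal/mol barrier. The path was followed from a single starting conformer. The potential aims to copy ωB97M-V in def2-TZVPD.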